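`c1ccc(C[C@H:9]2[CH:6]=[CH:1][CH2:8]2)cc1>>c1ccc(C/[CH:9]=[CH:6]/[CH:1]=[CH2:8])cc1`

`COC(=O)c1ccc([C@@H:9]2[CH:6]=[CH:1][CH2:8]2)cc1>>COC(=O)c1ccc(/[CH:9]=[CH:6]/[CH:1]=[CH2:8])cc1`

Read from left to right, both reactions drawn here are of one class: each is an electrocyclic ring opening of a cyclobutene.

What stays the same in both reactions is the ring and what happens to it. Each starting material is a cyclobutene with a single substituent: a four-membered carbon ring holding one double bond. The labels run the same way round the ring in both. C9 carries the substituent and one hydrogen, C6 and C1 are the two alkene carbons, and C8 is the ring methylene, bonded to C1 and C9. One bond breaks, C9-C8, the single bond between the two saturated ring carbons. The ring opens there. C9-C6 rises to a double bond, C1-C8 rises to a double bond, and C6-C1 drops to a single bond.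

The one thing changed is the group on C9, which is an end of the breaking bond. In the benzyl member, a methylene carbon links C9 to a phenyl ring. In the 4-(methoxycarbonyl)phenyl member, a benzene ring is bonded directly to C9 and carries a methyl ester para to it. Each product is an open-chain diene with a terminal methylene at C8 and a trans C9-C6 double bond, and the group stays on C9.

One set of geometries, from B3LYP-D3(BJ)/def2-SVP, serves both levels; every barrier below is an electronic energy in the gas phase; at 1.0 kcal/mol or less a gap counts as too close to call; both members' barriers are counted from the reactant at its lowest located minimum.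

At B3LYP-D3(BJ)/def2-SVP, the benzyl member has a barrier of 33.4 kcal/mol and the 4-(methoxycarbonyl)phenyl member one of 27.5 kcal/mol; the 4-(methoxycarbonyl)phenyl member's is the lower by 5.9 kcal/mol.

At B3LYP-D3(BJ)/def2-TZVP the calculation gives 31.2 kcal/mol for the benzyl member and 25.4 kcal/mol for the 4-(methoxycarbonyl)phenyl member; between the two lies a gap of 5.8 kcal/mol, the 4-(methoxycarbonyl)phenyl member being the lower.

The change from B3LYP-D3(BJ)/def2-SVP to B3LYP-D3(BJ)/def2-TZVP moves the benzyl member's barrier by -2.2 kcal/mol and the 4-(methoxycarbonyl)phenyl member's by -2.1 kcal/mol; the gap, the 4-(methoxycarbonyl)phenyl member's barrier less the benzyl member's, goes from -5.9 kcal/mol to -5.8 kcal/mol: a move of 0.1 kcal/mol.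

For the 177 pairs counted in this class, which 120 reactions make up, the same change of level moves a barrier by 2.2 kcal/mol in the median and a pair's gap by 0.1 kcal/mol, sizes without sign; eight of ten gaps move by 0.4 kcal/mol or less; where the gap is called at B3LYP-D3(BJ)/def2-SVP, in 110 pairs, the order holds at B3LYP-D3(BJ)/def2-TZVP in 98, turns in none and is too close to call in 12; the count takes in this pair too.

If a further pair of this class is in question, the gap at B3LYP-D3(BJ)/def2-TZVP is estimated as the gap at B3LYP-D3(BJ)/def2-SVP, plus or minus 0.4 kcal/mol in eight cases of ten; a single barrier is another matter: its median move, 2.2 kcal/mol, is at least twice the gap's, 0.1 kcal/mol; these numbers leave aside how near either level comes to the truth.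

Worked on this pair: a move of 0.1 kcal/mol, within the allowance of 0.4 kcal/mol; the 4-(methoxycarbonyl)phenyl member has the lower barrier at B3LYP-D3(BJ)/def2-SVP and at B3LYP-D3(BJ)/def2-TZVP alike: the order holds.

How often such an estimate holds was counted on some computed cases of the class; for further cases it may hold less often.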